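Frontier orbital energies are the place to begin, and two molecules supply them: partner A is `O=[C:8]=[C:3](F)F`, which bears C3 and C8, and partner B is `[CH:6]#[C:5]Cc1ccccc1F`, which bears C5 and C6. The calculation places the HOMO of partner A at -6.6 eV at B3LYP-D3(BJ)/def2-SVP and the LUMO of partner A at -2.8 eV at B3LYP-D3(BJ)/def2-SVP. Partner B has the HOMO of partner B at -6.9 eV at B3LYP-D3(BJ)/def2-SVP and the LUMO of partner B at -0.6 eV at B3LYP-D3(BJ)/def2-SVP. Which pairing of an occupied orbital with an empty one lies closer? The gap from the HOMO of partner A to the LUMO of partner B at B3LYP-D3(BJ)/def2-SVP, 6.0 eV, is larger than the gap from the HOMO of partner B to the LUMO of partner A at B3LYP-D3(BJ)/def2-SVP, 4.1 eV. In which direction does charge actually move once the partners engage? That question stays open until the transition state.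

The reaction as drawn is `O=[C:8]=[C:3](F)F.Fc1ccccc1C[C:5]#[CH:6]>>O=[C:8]1[C:3](F)(F)[CH:6]=[C:5]1Cc1ccccc1F`. The step drawn here, read from left to right, is a [2+2] cycloaddition of a ketene with an alkyne to a cyclobutenone.

The drawing fixes what has to happen. Two bonds form: C3-C6 and C8-C5. C8 carries the oxygen and is doubly bonded to C3, and C3 bears both fluorines. On the other side, C6 is the terminal alkyne carbon with its hydrogen, and C5 bears the methylene group that links the alkyne to the fluorinated benzene ring. The four carbons C8, C3, C6 and C5 end up in a four-membered ring, with the oxygen still on C8 and both fluorines still on C3. C3-C8 drops to a single bond, and C5-C6, drawn triple in partner B, ends as a double bond.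

Two terms need fixing at this point: by bond order is meant the Wiberg bond order in the IAO basis, by charge the IAO charge, at B3LYP-D3(BJ)/def2-SVP. How far has each new bond come at the transition state, and do the two keep pace?

The optimised saddle point has lengths of 2.74 Å for C3-C6 and 1.90 Å for C8-C5 at the transition state. The product has a C3-C6 distance of 1.52 Å at the product end of the path and a C8-C5 distance of 1.50 Å. In terms of electron sharing, the bond order of C3-C6 at the transition state, 0.10, is smaller than that of C8-C5, 0.37. Counted as progress, C3-C6 has covered 10% of the way to its product bond order at the transition state, and C8-C5 has covered 37% of the way to its product bond order. The two forming bonds have made 23% of their change in bond order on average. This is an early transition state. Of the bonds already present in the partners, the saddle point carries a C3-C8 bond order of 1.46 at the transition state and a C5-C6 bond order of 2.44.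

What sequence does the whole path show? Along the path C3-C6 lags behind C8-C5. The path runs in two stages through a single transition state, with no minimum between them.

The open question on charge can now be answered: partner B has given up 0.23 e of charge at the transition state, and partner A has taken up 0.23 e of charge at the transition state.

How high is the climb to this structure, and where does the step end? Unless something else is named, barriers are counted from the complex of the two partners and given in electronic energy, in the gas phase, at ωB97M-V/def2-TZVP//B3LYP-D3(BJ)/def2-SVP. For the climb, the calculation gives an 11.5 kcal/mol barrier in electronic energy above the complex of the two partners at ωB97M-V/def2-TZVP//B3LYP-D3(BJ)/def2-SVP in the gas phase. The same calculation closes the step with a reaction energy of -68.5 kcal/mol in electronic energy between the minima at the two ends of the path at ωB97M-V/def2-TZVP//B3LYP-D3(BJ)/def2-SVP in the gas phase.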